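Look at the groups on the reacting atoms, because everything today starts there. You have two molecules. In `COC(=O)[N:1]=[N+:4]=[N-:7]` the ester group sits directly on N1, N4 stands in the middle of the chain, and N7 is the terminal nitrogen with nothing on it. In `C[C:5](Oc1ccccc1)=[CH2:8]` the double bond joins C5 and C8. C5 carries a methyl group and a phenoxy oxygen, while C8 is a methylene end with no group on it.

How can these two come together? There are two ways. One is the path named substituted carbon at terminal nitrogen, `COC(=O)[N:1]=[N+:4]=[N-:7].C[C:5](Oc1ccccc1)=[CH2:8]>>COC(=O)[N:1]1[N:4]=[N:7][C@:5](C)(Oc2ccccc2)[CH2:8]1`, where N1-C8 forms and N7-C5 forms. The other is the path named substituted carbon at substituted nitrogen, `COC(=O)[N:1]=[N+:4]=[N-:7].C[C:5](Oc1ccccc1)=[CH2:8]>>COC(=O)[N:1]1[N:4]=[N:7][CH2:8][C@:5]1(C)Oc1ccccc1`, where N1-C5 forms and N7-C8 forms. On each of them C5-C8 drops to a single bond and N1-N4 drops to a single bond. The products `COC(=O)N1C[C@@](C)(Oc2ccccc2)N=N1` and `COC(=O)N1N=NC[C@]1(C)Oc1ccccc1` each hold a ring of five atoms. In the former the ester nitrogen is joined to the methylene carbon, and in the latter it is joined to the carbon with the methyl and phenoxy groups.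

What should you expect from the structures alone? The forecaster reasoned that the ester group on N1 would pull density out of the nitrogen chain. It reasoned that the phenoxy oxygen on C5 would push density onto C8. The forecaster thought that the occupied orbital of the alkene would meet the empty orbital of the nitrogen chain. It expected the largest coefficients to sit on C8 and N7, and it expected those two atoms to pair up. The forecaster reasoned that the oxygen would then stabilise positive character on C5 and that the carbonyl would stabilise negative character on N1. It argued that the other path would be electronically mismatched. The forecaster thought that this other path would gain only by keeping the quaternary carbon away from the nitrogen with the ester. It judged that this gain would trim the margin and leave the electronic preference standing. The forecaster expected that the substituted carbon at substituted nitrogen path would have the lower barrier. It also guessed a size for the gap.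

Unless the sentence names something else, read every energy as electronic energy at ωB97M-V/def2-TZVP on geometries from B3LYP-D3(BJ)/def2-SVP in the gas phase and every barrier as measured from the separated molecules. Take the two barriers: the blind forecast that the substituted carbon at substituted nitrogen path would have the lower barrier holds: the barrier in electronic energy above the separated molecules at ωB97M-V/def2-TZVP//B3LYP-D3(BJ)/def2-SVP in the gas phase on the substituted carbon at substituted nitrogen path, 20.0 kcal/mol, is lower than that on the substituted carbon at terminal nitrogen path, 23.8 kcal/mol. The blind forecast of 4.0 kcal/mol for the gap by which the substituted carbon at substituted nitrogen path would lie below the other, both barriers taken in electronic energy above the separated molecules at ωB97M-V/def2-TZVP//B3LYP-D3(BJ)/def2-SVP in the gas phase, came out 0.2 kcal/mol too large, which counts as a hit.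

Now go to the transition state of each path. Bond orders are Wiberg bond orders in the IAO basis, at B3LYP-D3(BJ)/def2-SVP. Take the path that makes N1-C8 and N7-C5. Its optimised saddle point has N1-C8 at 2.10 Å and N7-C5 at 2.19 Å at the transition state of the substituted carbon at terminal nitrogen path. How far have these two bonds come? N1-C8 has covered 36% of the way to its product bond order, and N7-C5 has covered 34% of the way to its product bond order.

Turn to the path that makes N1-C5 and N7-C8. Here the optimised structure has N1-C5 at 2.42 Å and N7-C8 at 2.00 Å at the transition state of the substituted carbon at substituted nitrogen path. And the progress of these bonds? N1-C5 has covered 18% of the way to its product bond order, and N7-C8 has covered 45% of the way to its product bond order.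

Now set the two paths against each other. The substituted carbon at substituted nitrogen path is favoured over the substituted carbon at terminal nitrogen path, of the paths computed. In numbers, the barrier in electronic energy above the separated molecules at ωB97M-V/def2-TZVP//B3LYP-D3(BJ)/def2-SVP in the gas phase of the substituted carbon at substituted nitrogen path lies 3.8 kcal/mol below that of the substituted carbon at terminal nitrogen path.

Where do the two saddle points differ? Compare the pair of new bonds within each one. N1-C8 and N7-C5 are about equally far along at the transition state of the substituted carbon at terminal nitrogen path. At the transition state of the substituted carbon at substituted nitrogen path, N7-C8 is further along than N1-C5. And where do they stand along the way from reactants to products? The transition state is early in both paths.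

What about the two rings at the end of the road? The reaction energy in electronic energy between the separate, relaxed molecules of the two sides at ωB97M-V/def2-TZVP//B3LYP-D3(BJ)/def2-SVP in the gas phase on the substituted carbon at terminal nitrogen path, -29.7 kcal/mol, and that on the substituted carbon at substituted nitrogen path, -29.7 kcal/mol, are about the same.

You can also read the barriers from the method that produced the geometries, and you should look at that for yourself. The barrier in electronic energy above the separated molecules at B3LYP-D3(BJ)/def2-SVP in the gas phase on the substituted carbon at substituted nitrogen path, 11.0 kcal/mol, is lower than that on the substituted carbon at terminal nitrogen path, 15.6 kcal/mol.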